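How high is the barrier that carries this aryl ring onto the alkene? Let us put the drawing on the board and read it.

`[Pd+:3]<-1<-2([c:4]3cc(cc(c3)NC3COC(C=3c3ccc(cc3)OC)=O)Cl)(<-[CH2:5]=[CH:6]1C(=O)OC)<-[P:2](c1ccccc1[P:1]2(C)C)(C)C>>[Pd+:3]1<-2<-3(<-[P:2](C)(C)c4ccccc4[P:1]3(C)C)<-[cH]3c(cc(c[c:4]23[CH2:5][C@H:6]1C(=O)OC)NC1COC(C=1c1ccc(cc1)OC)=O)Cl`

The step is an insertion of an alkene into a bond between cationic palladium and an aryl carbon. Walking round the metal, we find an aryl ring held at C4 and an alkene held side-on through C5 and C6, with a methyl ester on C6. Behind both energies and geometries stands a neural network potential named OrbMol v2. In the starting complex Pd3 holds bis(dimethylphosphino)benzene. Chlorine and an amino group sit on the aryl ring, and the amino nitrogen carries a lactone ring with a methoxyphenyl group. As drawn, C4-C5 forms, Pd3-C5 breaks and Pd3-C4 loosens. In the final form we see C6 still on Pd3, with C5 now joining C6 to the aryl ring. At the start C4 stands across Pd3 from P2, at the end C6 from P1, and no rearranged form was examined. The alkene starts in the plane of the other ligands, so no turn from an upright form is in the barrier. What takes up the place that C5 gives up on Pd3? At the end the ring that moved is held side-on by Pd3, through C4 and a neighbouring carbon, drawn as two arrows. We add one last note to the board: the system bears a single positive charge, with no counterion.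

The forecaster had the structures, the type of step, the method and a remark on the start, but no number. The forecaster reasoned that a cationic metal held by a tight chelate with compact, strongly donating phosphorus arms faced little steric push. It judged the aryl bond at C4 labile and the alkene already aligned for migration, with little reorganisation needed. It reasoned that the ester on C6 polarised the alkene, directing the aryl to the unsubstituted terminus C5 while the metal stayed on C6. It treated the chloro and amino groups as minor tuning and the lactone group as remote, and it expected a barrier typical of cationic aryl insertions. The forecaster pictured a compact saddle with the ring tilted and C4 bridging Pd3 and C5, the Pd3-C4 bond stretching only modestly. It judged that a pi bond traded for a sigma bond, with a chelating contact from the arene added, made the step clearly exothermic.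

OrbMol v2 aims to copy ωB97M-V/def2-TZVPD, and a small network trained at this level on like steps corrected the electronic energies. Now we write the energies on the board. Barriers are counted from the first minimum, in gas-phase electronic energy. We find a barrier that comes to 7.0 kcal/mol. The barrier rests on a single initial conformer. The guess of 15.0 kcal/mol for the barrier was 8.0 kcal/mol too high. The second minimum sits 23.2 kcal/mol below the first. We also note an activation barrier of 30.2 kcal/mol for the way back. For the end minus the start the forecast stood at -16.0 kcal/mol, 7.2 kcal/mol too high.

Now we take the geometry, bond by bond. At the top of the barrier C4-C5 reads 2.05 Å; it is 2.63 Å in the starting form and 1.51 Å in the final form. The guess for C4-C5 at the transition state, 2.07 Å, was 0.02 Å too long. Pd3-C4 passes from 2.07 Å in the starting form to 2.13 Å at the top of the barrier. The guess for Pd3-C4 at the saddle point, 2.12 Å, turned out 0.01 Å too short. In the starting form Pd3-C5 is 2.31 Å, at the top of the barrier 2.31 Å, in the final form 2.80 Å. Pd3-C6 is 2.14 Å at the top of the barrier and 2.10 Å in the final form. C6-C5 runs from 1.36 Å through 1.42 Å at the top of the barrier to 1.53 Å. We turn to the chelate. Pd3-P2 measures 2.28 Å at the top of the barrier, against 2.35 Å in the starting form and 2.24 Å in the final form. Pd3-P1 passes from 2.26 Å through 2.29 Å at the top of the barrier to 2.35 Å. One angle finishes our board. In the starting form the angle C4-Pd3-C6 is 108°, at the top of the barrier 91°.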